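`CC[C@@H]1[C@@H](C)[C@@H:9]2[N:3]=[N:8][C@H:7]1[CH:5]=[N:4]2>>CC[C@@H]1[C@@H](C)[CH:9]=[N:4][CH:5]=[CH:7]1.[N:8]#[N:3]`

`C[C@@H]1[C@@H](C=O)[C@@H:7]2[CH:5]=[N:4][C@H:9]1[N:3]=[N:8]2>>C[C@@H]1[C@@H](C=O)[CH:7]=[CH:5][N:4]=[CH:9]1.[N:8]#[N:3]`

The pair shown is made of two reactions of a single class: each time, from left to right as drawn, a retro-Diels-Alder loss of dinitrogen from the bridged adduct of an azine and an alkene or allene.

The ethyl member carries an ethyl group on one ring carbon and the formyl member carries a formyl group on that same carbon; this is the one change between the two structures. On the left-hand side of each reaction stands a single bicyclic molecule: a six-membered ring containing one nitrogen, spanned across two of its carbons by a bridge of two doubly bonded nitrogens. On the right-hand side stand two molecules: dinitrogen and a six-membered ring containing one nitrogen and two double bonds. The bridgehead carbons are C7 and C9, and the bridge atoms are N8 and N3. In both members, C7-N8 and N3-C9 break. C7-C5 rises to a double bond, and C9-N4 rises to a double bond. N4-C5 drops to a single bond. N8-N3 becomes the triple bond of dinitrogen. The changed group stands on the ring carbon bonded to C7, next to an atom whose bonds change, on each side of both reactions.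

One definition serves both members: right-hand side less left-hand side, taken between the separate, relaxed molecules of the two sides; a difference of 1.0 kcal/mol or less is too close to call; above that, the lower reaction energy is the more negative or less positive one; at neither level is a structure relaxed again: reactants and products stand as optimised at B3LYP-D3(BJ)/def2-SVP; gas phase and electronic energy are common to the four reaction energies.

Taken at B3LYP-D3(BJ)/def2-SVP, the reaction energy is -29.3 kcal/mol in the ethyl member's case and -30.9 kcal/mol in the formyl member's; the two differ by 1.6 kcal/mol, with the formyl member the lower.

At ωB97M-V/def2-TZVP the ethyl member shows a reaction energy of -32.4 kcal/mol, the formyl member one of -34.4 kcal/mol; the formyl member's reaction energy is the lower of the two, by 2.0 kcal/mol.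

The difference, the formyl member's reaction energy less the ethyl member's, is what a formal exchange would cost or give: the formyl member's reaction forwards together with the ethyl member's backwards.

On going from B3LYP-D3(BJ)/def2-SVP to ωB97M-V/def2-TZVP the reaction energy of the ethyl member shifts by -3.1 kcal/mol, the one of the formyl member by -3.5 kcal/mol; that takes the difference from -1.6 kcal/mol to -2.0 kcal/mol: a change of 0.4 kcal/mol.

In this class, where 416 pairs of 385 reactions are counted, the median sizes are 3.1 kcal/mol for the shift of a reaction energy and 0.2 kcal/mol for the change of a difference; in eight pairs out of ten the change stays at 0.5 kcal/mol or less; of 191 pairs with a lower member at B3LYP-D3(BJ)/def2-SVP, that member is still the lower at ωB97M-V/def2-TZVP in 168, the other one in none, and the call is too close in 23; the pairs counted for the class include this pair.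

If a further pair from the class is to be judged, no correction is applied: the difference at B3LYP-D3(BJ)/def2-SVP is taken over at ωB97M-V/def2-TZVP, and eight times out of ten that misses by 0.5 kcal/mol or less; the ranking is kept in 168 of 191 ranked pairs; single reaction energies are shifted at least twice as much, 3.1 kcal/mol against 0.2 kcal/mol in the median; what is measured is the change of level, not the error of either level.

Held against that rule, this pair's difference changes by 0.4 kcal/mol, within the rule's 0.5 kcal/mol; the ranking is the same both times: the formyl member lies lower at B3LYP-D3(BJ)/def2-SVP and at ωB97M-V/def2-TZVP.

How often such an estimate holds was counted on some computed cases of the class; for further cases it may hold less often.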